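Look first at what sits around the reacting atoms, here in the labelled reaction: `CN(C)[C@H]1[C@H](C=O)[C@@:2]2(C)[N:4]=[CH:7][C@@H:3]1[N:1]=[N:5]2>>CN(C)[C@H]1[C@H](C=O)[C:2](C)=[N:4][CH:7]=[CH:3]1.[N:1]#[N:5]`. C2 carries a methyl group. It is also bonded to N4, the imine nitrogen, and to the ring carbon with the formyl group. C3 is bonded to C7, the other imine atom, and to the ring carbon with the dimethylamino group. N1 and N5 form the azo bridge between C2 and C3.

As drawn, from left to right, this step is a retro-Diels-Alder loss of dinitrogen from the bicyclic adduct of an azine and an alkene.

So what must change? C2-N5 breaks, N1-C3 breaks, and N1 and N5 leave as dinitrogen, `N#N`. In the ring that stays, C2-N4 rises to a double bond, C3-C7 rises to a double bond and C7-N4 drops to a single bond, giving `CC1=NC=C[C@@H](N(C)C)[C@@H]1C=O`.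

What would you expect from the structures alone? The forecaster reasoned that no intermediate was plausible. It concluded that one transition state would carry the step through a single stage, since a diradical or a zwitterion should lie far above the concerted route. Which bond should go ahead? The forecaster expected C2-N5 to break ahead of N1-C3. It reasoned that the methyl group and the imine would both stabilise C2 as the bond stretched. C3 was thought to have less to gain. How high should the barrier be? The forecaster argued that the stable triple bond of dinitrogen would help, but that the two bonds being broken would be ordinary sigma bonds. It expected an early transition state because the whole step should be strongly exothermic.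

Now to the calculation. For its energies, barriers are counted from the minimum at the reactant end of the path; unless something else is named they are given in electronic energy, in the gas phase, at B3LYP-D3(BJ)/def2-SVP. For its bonds, the bond orders are of Wiberg's kind, in the IAO basis and the charges are IAO charges.

How many stages does the path have? The blind forecast that the path would run in one stage holds: the path has a single stage.

Watch C2-N5 and N1-C3 here: at 24% of the stretch of the path in which the bonds change the electronic energy at B3LYP-D3(BJ)/def2-SVP in the gas phase is 6.9 kcal/mol above the minimum at the reactant end of the path, with C2-N5 at 1.82 Å (bond order 0.57), N1-C3 at 1.80 Å (0.61). Where does the transition state lie? The transition state lies at 26% of the stretch of the path in which the bonds change. How far have the two breaking bonds moved by then? The blind forecast that the transition state would be early holds: the two breaking bonds have made 38% of their change in bond order at the transition state, on average: by that measure (under 40% early, over 60% late) it is early; where it lies on the way, in per cent of the stretch, is another measure.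

And how high is the barrier? The calculation gives a 9.9 kcal/mol barrier in electronic energy above the minimum at the reactant end of the path at ωB97M-V/def2-TZVP//B3LYP-D3(BJ)/def2-SVP in the gas phase. The path itself has a 6.9 kcal/mol barrier in electronic energy above the minimum at the reactant end of the path at B3LYP-D3(BJ)/def2-SVP in the gas phase. The blind forecast of 32.0 kcal/mol for the barrier in electronic energy above the minimum at the reactant end of the path at B3LYP-D3(BJ)/def2-SVP in the gas phase was 25.1 kcal/mol too high.

Do C2-N5 and N1-C3 change together or one after the other? The blind forecast that C2-N5 would change before N1-C3 along the path does not hold: along the path C2-N5 and N1-C3 change together. C2-N5 reaches half of its change at 33% of the stretch of the path in which the bonds change, and N1-C3 reaches half of its change at 34% of that stretch.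

Now look at C2-N5 and N1-C3 once more: at 97% of the stretch of the path in which the bonds change the electronic energy at B3LYP-D3(BJ)/def2-SVP in the gas phase is 20.6 kcal/mol below the minimum at the reactant end of the path, with C2-N5 at 2.48 Å (bond order 0.05), N1-C3 at 2.49 Å (0.06). At 97% of that stretch the path is not yet at its end: the energy there lies 12.7 kcal/mol above the minimum at the product end of the path. The step has a reaction energy in electronic energy between the minima at the two ends of the path at B3LYP-D3(BJ)/def2-SVP in the gas phase that comes to -33.3 kcal/mol.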